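How high is the barrier of this step, and how far does that number differ from one level of theory to another?

Let us take it slowly, and begin with the drawing: `C=C/[CH:7]=[N+:4](/C)[O-:8].CCS(=O)(=O)[C:2]#[N:5]>>C=C[C@H:7]1[N:4](C)[O:8][C:2](S(=O)(=O)CC)=[N:5]1`. In the first molecule, C7 carries a hydrogen and a vinyl group, and a double bond joins it to N4. N4 carries a methyl group and O8, with a formal positive charge on N4 and a formal negative charge on O8. In the second molecule, C2 carries the ethylsulfonyl group and is joined by a triple bond to N5, the end of the cyano group.

Now compare the two sides. Two bonds form: C7-N5 and O8-C2. C7-N4 drops to a single bond, and N5-C2 is a double bond in the product. The vinyl group stays on C7, the ethylsulfonyl group stays on C2, and the formal charges are gone. The product holds a five-membered ring of C7, N4, O8, C2 and N5.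

As drawn, from left to right, this step is a 1,3-dipolar cycloaddition of a nitrone to a nitrile.

The calculation located the saddle point, where the reacting atoms form a ring of five atoms, and the minima on both sides, all optimised at B3LYP-D3(BJ)/def2-SVP. Every other level here is a single point on those same structures. That leaves three open questions. How high is the saddle point? What does each single point give for that barrier? And how do the reaction energies read, level by level?

What follows is electronic energy at B3LYP-D3(BJ)/def2-SVP in the gas phase wherever nothing else is named, with each barrier counted from the separated molecules. The optimised structures themselves carry a barrier in electronic energy above the separated molecules at B3LYP-D3(BJ)/def2-SVP in the gas phase that comes to 3.1 kcal/mol.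

Take the single points one functional at a time, and one basis set after another. The first of them yields a barrier in electronic energy above the separated molecules at M06-2X/6-31G(d)//B3LYP-D3(BJ)/def2-SVP in the gas phase that comes to 2.1 kcal/mol. With the second basis set for that functional, we arrive at a barrier in electronic energy above the separated molecules at M06-2X/6-311+G(d,p)//B3LYP-D3(BJ)/def2-SVP in the gas phase that comes to 4.5 kcal/mol. The third basis set brings a barrier in electronic energy above the separated molecules at M06-2X/def2-TZVP//B3LYP-D3(BJ)/def2-SVP in the gas phase that comes to 8.2 kcal/mol. A change of functional at that same basis set brings a barrier in electronic energy above the separated molecules at ωB97X-D/def2-TZVP//B3LYP-D3(BJ)/def2-SVP in the gas phase that comes to 11.0 kcal/mol.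

Now the two ends of the step. The optimised structures have a reaction energy of -26.6 kcal/mol in electronic energy between the separate, relaxed molecules of the two sides at B3LYP-D3(BJ)/def2-SVP in the gas phase. The single points, in the same order, open with a reaction energy of -34.2 kcal/mol in electronic energy between the separate, relaxed molecules of the two sides at M06-2X/6-31G(d)//B3LYP-D3(BJ)/def2-SVP in the gas phase. Then comes a reaction energy of -29.8 kcal/mol in electronic energy between the separate, relaxed molecules of the two sides at M06-2X/6-311+G(d,p)//B3LYP-D3(BJ)/def2-SVP in the gas phase. Next stands a reaction energy of -26.8 kcal/mol in electronic energy between the separate, relaxed molecules of the two sides at M06-2X/def2-TZVP//B3LYP-D3(BJ)/def2-SVP in the gas phase. The series closes with a reaction energy of -25.7 kcal/mol in electronic energy between the separate, relaxed molecules of the two sides at ωB97X-D/def2-TZVP//B3LYP-D3(BJ)/def2-SVP in the gas phase.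

Back to your question about the barrier, and to each level set against the level of the geometry, in the same order. For the first basis set, going from B3LYP-D3(BJ)/def2-SVP to M06-2X/6-31G(d)//B3LYP-D3(BJ)/def2-SVP, in electronic energy in the gas phase, moves the barrier, counted from the separated molecules, by 1.0 kcal/mol, which counts as about the same. For the second, going from B3LYP-D3(BJ)/def2-SVP to M06-2X/6-311+G(d,p)//B3LYP-D3(BJ)/def2-SVP, in electronic energy in the gas phase, raises the barrier, counted from the separated molecules, by 1.4 kcal/mol. For the third, going from B3LYP-D3(BJ)/def2-SVP to M06-2X/def2-TZVP//B3LYP-D3(BJ)/def2-SVP, in electronic energy in the gas phase, raises the barrier, counted from the separated molecules, by 5.1 kcal/mol. And for the change of functional, going from B3LYP-D3(BJ)/def2-SVP to ωB97X-D/def2-TZVP//B3LYP-D3(BJ)/def2-SVP, in electronic energy in the gas phase, raises the barrier, counted from the separated molecules, by 7.9 kcal/mol.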